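`O=[C:4]=[C:2](C(F)(F)F)C(F)(F)F.[CH:3]#[CH:8]>>O=[C:4]1[C:2](C(F)(F)F)(C(F)(F)F)[CH:8]=[CH:3]1`

`O=[C:4]=[C:2](F)F.[CH:3]#[CH:8]>>O=[C:4]1[C:2](F)(F)[CH:8]=[CH:3]1`

Each of the two reactions drawn here, read from left to right, is a [2+2] cycloaddition of a ketene with an alkyne to a cyclobutenone.

The single change between the two structures lies on C2: the trifluoromethyl member bears two trifluoromethyl groups there, the fluoro member two fluorine atoms. In each ketene, C2 is doubly bonded to C4, and C4 is doubly bonded to oxygen. The partner in both reactions is the same alkyne, the parent two-carbon molecule, with C3 and C8 joined by a triple bond and one hydrogen on each. Two bonds form: C2-C8 links the substituted end of the ketene to one alkyne carbon, and C4-C3 links the carbonyl carbon to the other. No bond breaks as drawn. C2-C4 drops to a single bond, and C3-C8, triple in the alkyne, is a double bond in the product. The changed group sits directly on a reacting atom: C2 is the atom that gains the bond to C8. C4, which gains the bond to C3, is the next atom along. Each product is a four-membered ring bearing a ketone. The ring runs C4, C2, C8, C3 and back to C4, with the carbonyl oxygen still on C4, the double bond between C3 and C8, and C2 a saturated carbon holding the two trifluoromethyl groups in the trifluoromethyl member and the two fluorine atoms in the fluoro member.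

For either member a barrier is the height above the separated molecules; which barrier is the lower is said only for gaps over 1.0 kcal/mol; every barrier below is an electronic energy at B3LYP-D3(BJ)/def2-SVP; the energies in both media rest on the geometries optimised in the gas phase. In the gas phase the barrier is 26.1 kcal/mol for the trifluoromethyl member and 6.3 kcal/mol for the fluoro member; the fluoro member's is the lower by 19.8 kcal/mol. The trifluoromethyl member's barrier stands at 24.2 kcal/mol and the fluoro member's at 5.5 kcal/mol in a conductor-like polarizable continuum model of toluene: the fluoro member has the lower barrier, by 18.7 kcal/mol. With the change of medium the trifluoromethyl member's barrier moves by -1.9 kcal/mol and the fluoro member's by -0.8 kcal/mol; the fluoro member's barrier less the trifluoromethyl member's makes a gap of -19.8 kcal/mol before the change and of -18.7 kcal/mol after, a move of 1.1 kcal/mol. Among 66 counted pairs that 59 reactions of the class form, 0.8 kcal/mol is the median size of a barrier's move and 0.3 kcal/mol that of a gap's; eight of ten gaps move by 0.8 kcal/mol or less; of the 57 pairs whose gap is called in the gas phase, the order in the conductor-like model of toluene is the same in 56, the reverse in none and too close to call in 1; this pair is among those counted. If a further pair of this class is in question, carry the gap over from the gas phase to the conductor-like model of toluene unchanged and allow 0.8 kcal/mol, which covers eight cases of ten; against a gap's 0.3 kcal/mol, a barrier's own median move is 0.8 kcal/mol: twice as much or more; these numbers leave aside how near the continuum model comes to the truth. The gap of this pair moves by 1.1 kcal/mol, which lies beyond the 0.8 kcal/mol that covers eight cases of ten; the fluoro member has the lower barrier in the gas phase and in the conductor-like model of toluene alike: the order holds.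

How often such an estimate holds was counted on some computed cases of the class; for further cases it may hold less often.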